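Question: for the fragmentation `C=[CH:1]/[N:9]=[C:4](/O)[NH:7]O>>O[C:4]#[N:9].C=[CH:1][NH:7]O`, how high is the barrier, how long are N7-C1 and N7-C4 at the saddle point, and where on the path does that saddle point lie?

The forecaster could see the drawn structures, the list of bonds that change, the method and the medium. It could see no energy, no length and no bond order. What the structures show is this. In the reactant `C=[CH:1]/[N:9]=[C:4](/O)[NH:7]O` the carbon C4 carries a hydroxyl group, the imine nitrogen N9 and the hydroxylamino nitrogen N7. N9 in turn carries the vinyl carbon C1. In the products, `O[C:4]#[N:9]` and `C=[CH:1][NH:7]O`, N7 sits on C1. So N7-C1 forms, C1-N9 breaks and N7-C4 breaks. The reacting atoms N7, C4, N9 and C1 make up a ring of four atoms at the transition state.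

From that ring the forecaster reasoned toward the barrier. It reasoned that the orbitals would align poorly in so small a ring, and that the migrating nitrogen would have to bridge two carbons that stand one atom apart. In the forecaster's view this was the dominant cost. The substituents were expected to help somewhat. The forecaster thought that the hydroxyl group on C4 and the nitrogen lone pairs would stabilise the small fragment as it develops. It reasoned that the hydroxyl group on N7 would make that nitrogen a poorer nucleophile toward C1, which should add to the cost of the new bond. The forecaster concluded that the barrier would lie somewhat below the limit for a thermal four-centre process, because the departing small molecule should be strongly stabilised.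

On the geometry the forecaster argued from the number of strong bonds that reorganise and from the stability of the separating pair. It expected a saddle point roughly midway along the path. The forecaster pictured N7-C4 as clearly stretched there, and it pictured N7-C1 as still long.

Now the calculation, bond by bond. The forming bond comes up for inspection at the saddle point, and the optimised structure has N7-C1 measuring 1.69 Å at the transition state, against N7-C1 measuring 1.42 Å at the product end of the path. On this distance, the blind forecast of 2.05 Å for N7-C1 at the transition state was 0.36 Å too long. The next bond to ask about is the one that ties N7 to its old carbon. It starts from N7-C4 measuring 1.39 Å at the reactant end of the path, and the saddle point shows N7-C4 measuring 1.49 Å at the transition state. The forecast of 1.85 Å for N7-C4 was 0.36 Å too long. The third bond of the ring is C1-N9, and N7-C4 at the transition state, 1.49 Å, is shorter than C1-N9, 1.92 Å.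

How far has each bond come? A word on the measures used: charges are IAO charges and bond orders are Wiberg bond orders in the IAO basis, at B3LYP-D3(BJ)/def2-SVP. By these measures, N7-C1 stands at 62% of its change in bond order at the transition state and C1-N9 stands at 58% of its change in bond order. For the remaining bond, N7-C4 stands at 23% of its change in bond order. As for the sequence, along the path N7-C1 and C1-N9 change together, and along the path N7-C4 lags behind N7-C1. Across the ring as a whole, on average the three forming and breaking bonds stand at 47% of their change in bond order at the transition state. Concerning the place of the saddle point on the path, the blind forecast that the transition state would be central holds: the saddle point is central.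

The energy remains. The convention is that barriers are counted from the minimum at the reactant end of the path; unless something else is named they are given in electronic energy, in the gas phase, at ωB97M-V/def2-TZVP//B3LYP-D3(BJ)/def2-SVP. The climb to the four-atom ring comes out as a barrier in electronic energy above the minimum at the reactant end of the path at ωB97M-V/def2-TZVP//B3LYP-D3(BJ)/def2-SVP in the gas phase that comes to 81.7 kcal/mol. Set against this number, the blind forecast of 48.0 kcal/mol for the barrier in electronic energy above the minimum at the reactant end of the path at ωB97M-V/def2-TZVP//B3LYP-D3(BJ)/def2-SVP in the gas phase was 33.7 kcal/mol too low.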